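Six atoms make up the ring in which the bonds change, four from the chain of `C=C/C=C/O[Si](C)(C)C` and two from the carbonyl group of `O=CCF`, as the labelled reaction shows: `C[Si](C)(C)O/[CH:6]=[CH:1]/[CH:9]=[CH2:7].FC[CH:5]=[O:2]>>C[Si](C)(C)O[C@@H:6]1[CH:1]=[CH:9][CH2:7][O:2][C@@H:5]1CF`. As drawn, from left to right, this step is a hetero-Diels-Alder reaction of a diene with a heterodienophile. The new sigma bonds are C6-C5 and C7-O2. C6-C1 drops to a single bond, C9-C7 drops to a single bond and C5-O2 drops to a single bond, while C1-C9 rises to a double bond. The silyloxy group stands on C6 and the fluoromethyl group on C5. The ring of the product holds five carbon atoms and one oxygen atom. The transition state in the calculation is endo.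

How high is the barrier of this step, and what becomes of that height when the kind of energy, the level of theory or the medium changes? Here the level is ωB97M-V/def2-TZVP//B3LYP-D3(BJ)/def2-SVP in the gas phase, energies are told in electronic energy and a barrier is measured from the separated molecules, save where something else is named. Starting from the bare electronic energy, the step has a 26.0 kcal/mol barrier above the separated molecules, in electronic energy at ωB97M-V/def2-TZVP//B3LYP-D3(BJ)/def2-SVP in the gas phase. Zero-point energy comes in next, with a 28.9 kcal/mol barrier above the separated molecules, in electronic energy with zero-point energy at ωB97M-V/def2-TZVP//B3LYP-D3(BJ)/def2-SVP in the gas phase. Enthalpy brings a 27.5 kcal/mol barrier above the separated molecules, in enthalpy at ωB97M-V/def2-TZVP//B3LYP-D3(BJ)/def2-SVP in the gas phase. The free energy of activation is the difference in Gibbs free energy between the transition state and the reactants, at a given temperature and standard state. Free energy then gives a 43.8 kcal/mol barrier above the separated molecules, in free energy (harmonic, 1 atm) at ωB97M-V/def2-TZVP//B3LYP-D3(BJ)/def2-SVP in the gas phase. The Grimme treatment of the low modes gives a 43.7 kcal/mol barrier above the separated molecules, in free energy (low modes after Grimme, 1 atm) at ωB97M-V/def2-TZVP//B3LYP-D3(BJ)/def2-SVP in the gas phase. The other standard state comes with a 41.9 kcal/mol barrier above the separated molecules, in free energy (harmonic, 1 M) at ωB97M-V/def2-TZVP//B3LYP-D3(BJ)/def2-SVP in the gas phase. Both changes applied give a 41.8 kcal/mol barrier above the separated molecules, in free energy (low modes after Grimme, 1 M) at ωB97M-V/def2-TZVP//B3LYP-D3(BJ)/def2-SVP in the gas phase.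

The geometries can stay fixed while the level of theory changes: on the geometries optimised at B3LYP-D3(BJ)/def2-SVP, the saddle point's and those of the minima on both sides, the barrier in electronic energy above the separated molecules in the gas phase comes to 17.8 kcal/mol at B3LYP-D3(BJ)/def2-SVP, 17.0 kcal/mol at B3LYP-D3(BJ)/6-31G(d), 21.9 kcal/mol at PBE0-D3(BJ)/def2-TZVP, 22.3 kcal/mol at ωB97X-D/def2-SVP and 26.0 kcal/mol at ωB97M-V/def2-TZVP. Taken against the geometry's own level, from B3LYP-D3(BJ)/def2-SVP to B3LYP-D3(BJ)/6-31G(d)//B3LYP-D3(BJ)/def2-SVP the barrier, counted from the separated molecules, moves by 0.8 kcal/mol: the two values count as about the same; both barriers are in electronic energy in the gas phase. In the same comparison, from B3LYP-D3(BJ)/def2-SVP to PBE0-D3(BJ)/def2-TZVP//B3LYP-D3(BJ)/def2-SVP the barrier, counted from the separated molecules, rises by 4.1 kcal/mol; both barriers are in electronic energy in the gas phase. Likewise, from B3LYP-D3(BJ)/def2-SVP to ωB97X-D/def2-SVP//B3LYP-D3(BJ)/def2-SVP the barrier, counted from the separated molecules, rises by 4.5 kcal/mol; both barriers are in electronic energy in the gas phase.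

Two continuum solvents close the comparison, each in two models. Going from the gas phase to a conductor-like polarizable continuum model of toluene at B3LYP-D3(BJ)/def2-SVP, in electronic energy, raises the barrier, counted from the separated molecules, by 1.7 kcal/mol, and going from the gas phase to the SMD (solvation model based on density) continuum model of toluene at B3LYP-D3(BJ)/def2-SVP, in electronic energy, raises the barrier, counted from the separated molecules, by 1.3 kcal/mol. Going from the gas phase to a conductor-like polarizable continuum model of acetonitrile at B3LYP-D3(BJ)/def2-SVP, in electronic energy, raises the barrier, counted from the separated molecules, by 2.9 kcal/mol, and going from the gas phase to the SMD (solvation model based on density) continuum model of acetonitrile at B3LYP-D3(BJ)/def2-SVP, in electronic energy, raises the barrier, counted from the separated molecules, by 2.6 kcal/mol.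

The step ends in a reaction energy of -16.5 kcal/mol between the minima at the two ends of the path, in electronic energy at B3LYP-D3(BJ)/def2-SVP in the gas phase. The same path shows a reaction energy of -19.9 kcal/mol between the minima at the two ends of the path, in electronic energy at ωB97M-V/def2-TZVP//B3LYP-D3(BJ)/def2-SVP in the gas phase.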